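Start with what sits on the reacting atoms in the drawing: `N[O:2][C:1](=O)C[C:4](=O)[CH:3]=O>>O=[C:1]1C[C:4]1=O.N[O:2][CH:3]=O`. The steps classed with this one are steps that start from one molecule, taken from two public data sets and computed anew; they share one pattern of bonds with it: a carbon-carbon bond forms, a carbon-oxygen bond forms, a carbon-carbon bond breaks and a carbon-oxygen bond breaks. For the class it counts which bonds change and which of them share an atom, nothing else in the molecule; no member has more than 10 non-hydrogen atoms. The starting molecule `N[O:2][C:1](=O)C[C:4](=O)[CH:3]=O` is one open chain of four carbons. C1 is a carbonyl carbon, and besides its carbonyl oxygen it bears O2, which in turn carries an amino group. Next to C1 stands a methylene carbon, and this methylene links C1 to C4. C4 is a ketone carbon. C3, at the end of the chain, is an aldehyde carbon with its own oxygen and one hydrogen, and it is bonded directly to C4. Of the four reacting atoms, then, two are carbonyl carbons one methylene apart, one is the aldehyde carbon, and one is the oxygen that bears the amino group. In this one step C1-O2 breaks and C4-C3 breaks, while C1-C4 forms and C3-O2 forms. At the saddle point C1, C4, C3 and O2 make up a ring of four atoms. The new C1-C4 bond closes a three-membered carbon ring, `O=[C:1]1C[C:4]1=O`. The new C3-O2 bond gives `N[O:2][CH:3]=O`, in which C3 now bears O2 in place of C4. The two barriers told here count from the minimum at the reactant end of the path; in this class one molecule passes through the saddle point; all at B3LYP-D3(BJ)/def2-SVP in the gas phase, the geometries and harmonic frequencies too. Vibrations keep half a quantum each even at absolute zero: the zero-point energy; its change on the way to the saddle point goes into the barrier. With zero-point energy the barrier of this step reads 87.6 kcal/mol, in electronic energy 90.7 kcal/mol: they differ by the correction, -3.1 kcal/mol. Among 92 steps of this class the correction runs from -5.2 kcal/mol to -3.1 kcal/mol in four cases of five, with -4.3 kcal/mol as its median; the step told here lies at the upper end of that range. On a further step of the class take 4.3 kcal/mol off the electronic barrier and keep a margin of 1.2 kcal/mol: that held in at least four of five counted steps. 90.7 kcal/mol less 4.3 kcal/mol leaves 86.4 kcal/mol; computed: 87.6 kcal/mol; the gap, 1.2 kcal/mol, lies inside the margin.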